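A trimethylsilyl group and a methyl group sit on one carbon of the alkene, and the other alkene carbon carries two hydrogens, in the reaction as drawn: `[CH:7]#[N+:6][NH-:9].C[Si](C)(C)[C:1](C)=[CH2:3]>>C[Si](C)(C)[C@@:1]1(C)[CH:7]=[N:6][NH:9][CH2:3]1`. As drawn, from left to right, this step is a 1,3-dipolar cycloaddition of a nitrile imine to an alkene.

What is the left-hand molecule? `[CH:7]#[N+:6][NH-:9]` is a chain of three heavy atoms: C7, N6 and N9. C7 carries one hydrogen and is triply bonded to N6. N6 bears the formal positive charge and carries no hydrogen. N9 is singly bonded to N6, and it bears one hydrogen and the formal negative charge. These two hydrogens are the only substituents on the chain.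

What stands at the two ends of the alkene? In `[CH2:3]=[C:1](C)[Si](C)(C)C`, a double bond joins C1 and C3. C1 carries the silicon of the trimethylsilyl group and the methyl group, and it bears no hydrogen. Three methyl groups sit on that silicon. C3 is a methylene end.

Which atoms join, and which bonds change? C7 meets C1, and N9 meets C3. The carbon end of the chain goes to the carbon that bears silicon, and the nitrogen end goes to the methylene end. Two bonds form: C7-C1 and N9-C3. C7-N6, drawn as a triple bond, drops to a double bond. C1-C3 drops to a single bond.

What is new in the product? `C[Si](C)(C)[C@@:1]1(C)[CH:7]=[N:6][NH:9][CH2:3]1` is a five-membered ring of C1, C7, N6, N9 and C3, and it holds both new bonds. C1 is now a stereocentre that bears the trimethylsilyl and methyl groups. C7 keeps its hydrogen and is double-bonded to N6, N9 keeps its hydrogen, and C3 keeps two. The formal charges of the chain are gone.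

Both barriers are electronic energies in the gas phase, counted from the separated molecules, on geometries from B3LYP-D3(BJ)/def2-SVP. +2.4 kcal/mol: by so much this step's barrier moves from B3LYP-D3(BJ)/def2-SVP, 4.2 kcal/mol, to B3LYP-D3(BJ)/def2-TZVP, 6.6 kcal/mol. That move has a median of +2.6 kcal/mol in its class (173 steps computed alike) and runs from +2.1 kcal/mol to +3.9 kcal/mol in eight of ten: this step lies inside that span. What to allow for on a next step of this class computed alike: 1.3 kcal/mol around the barrier at B3LYP-D3(BJ)/def2-SVP with the class's median added, as in eight of ten or more of these steps. This step's own sum, 6.8 kcal/mol, misses its barrier at B3LYP-D3(BJ)/def2-TZVP by 0.2 kcal/mol: within the allowance; with nothing added the two barriers lie 2.4 kcal/mol apart; this step is itself among the 173 steps counted.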